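In `[BH3-:7][NH3+:1].c1coc([N:8]=[CH2:5])c1>>[BH2:7][NH2:1].c1coc([NH:8][CH3:5])c1`, H1-N8 and H7-C5 are the bonds to be made, H1-N1 and B7-H7 the bonds to be broken. As drawn, from left to right, this step is a transfer of two hydrogens from an amine borane to an imine.

What are the two molecules? `[BH3-:7][NH3+:1]` has B7 joined to N1, with three hydrogens on each atom, a formal negative charge on boron and a formal positive charge on nitrogen. `[CH2:5]=[N:8]c1ccco1` carries a methylene end, C5, double-bonded to N8, and N8 stands on a carbon of a five-membered ring that holds one oxygen. That carbon is the ring atom next to the oxygen.

Where does each hydrogen go? H1 passes from N1 to N8, and H7 passes from B7 to C5.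

What do the reacting atoms carry in the products? C5-N8 drops to a single bond, C5 bears three hydrogens, and N8 bears the former H1. B7 and N1 end with two hydrogens each and are drawn without formal charges.

A barrier is counted from the separated molecules; barriers are told in electronic energy, at B3LYP-D3(BJ)/def2-SVP; the geometries are those optimised in the gas phase, and a solvent model enters by single-point energies on them. For this step the calculation gives a barrier of 2.0 kcal/mol in the gas phase and of 10.6 kcal/mol in a conductor-like polarizable continuum model of acetonitrile; that makes a shift of +8.6 kcal/mol. Among the steps counted for the class, 117 in all, the same change of medium shifts the barrier by +9.4 kcal/mol in the median, and by +6.9 kcal/mol to +11.1 kcal/mol in eight of ten; this step is one of the counted; it lies within that span. For a further step that belongs to this class, to get the barrier in the conductor-like model of acetonitrile, add 9.4 kcal/mol to the one in the gas phase; the margin that goes with the estimate is 2.5 kcal/mol, the farthest that the span runs from its median; the margin takes up the spread of the shift: how near a continuum model comes to a real solvent is another matter. With this step's own numbers the rule reads 2.0 kcal/mol plus 9.4 kcal/mol, or 11.4 kcal/mol; the barrier computed in the conductor-like model of acetonitrile is 10.6 kcal/mol, so that 0.8 kcal/mol lies between the two, inside the margin; the barrier in the gas phase, left as it is, lies 8.6 kcal/mol from the value computed in the conductor-like model of acetonitrile.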